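A: Start at the reactant, `C[N:8](C)[N:3](O)[O:5][CH2:1]C`, with every bond still as drawn. N3 sits in the middle: it carries a hydroxyl group, the dimethylamino nitrogen N8, and the oxygen O5. O5 in turn holds C1, the methylene carbon of the ethyl group.

B: And the products?

A: The amine `C[N:8](C)[CH2:1]C` and `O[N:3]=[O:5]`. Reading one side against the other, C1-O5 breaks, N3-N8 breaks, and C1-N8 forms. The ethyl group moves from oxygen to nitrogen, and what remains of the N3 unit leaves.

B: C1, O5, N3 and N8 are joined in a chain, and the new bond links its two ends.

A: Yes, the reacting atoms form a ring of four atoms at the transition state.

B: Then my questions. Where on the path does the transition state lie? How high is it? And do these bonds change as one, or in some sequence?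

A: Two conventions, then we walk. For the energies, what follows is electronic energy at B3LYP-D3(BJ)/def2-SVP in the gas phase wherever nothing else is named, with each barrier counted from the minimum at the reactant end of the path. For the bonding, the bond orders are of Wiberg's kind, in the IAO basis and the charges are IAO charges.

B: Take me to a place near the top of the profile. I want to see how C1 stands between O5 and N8, and what holds N8 to N3.

A: 25% into the stretch of the path in which the bonds change, the electronic energy at B3LYP-D3(BJ)/def2-SVP in the gas phase stands at 50.7 kcal/mol above the minimum at the reactant end of the path; C1-N8 is 2.31 Å long (bond order 0.31), C1-O5 is 2.25 Å long (0.37), N3-N8 is 1.43 Å long (0.96).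

B: Where exactly is the saddle point?

A: In the calculation, the transition state lies at 27% of the stretch of the path in which the bonds change.

B: And the height of the climb?

A: The path's own top corresponds to a 50.8 kcal/mol barrier in electronic energy above the minimum at the reactant end of the path at B3LYP-D3(BJ)/def2-SVP in the gas phase. A second energy on the same geometry yields a 58.6 kcal/mol barrier in electronic energy above the minimum at the reactant end of the path at ωB97M-V/def2-TZVP//B3LYP-D3(BJ)/def2-SVP in the gas phase.

B: Now the sequence. Begin with the two bonds at C1.

A: By the computed bond orders, along the path C1-N8 lags behind C1-O5.

B: And the nitrogen-nitrogen bond against the carbon-oxygen bond?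

A: There along the path N3-N8 lags behind C1-O5.

B: Is there any resting place on the way, or one continuous passage?

A: As computed, the path runs in one stage.

B: Then go to the product end. The things to inspect are the ethyl carbon at its new nitrogen, the distance to the oxygen it left, and the gap between the two nitrogens.

A: 100% into the stretch of the path in which the bonds change, the electronic energy at B3LYP-D3(BJ)/def2-SVP in the gas phase stands at 19.4 kcal/mol below the minimum at the reactant end of the path; C1-N8 is 1.45 Å long (bond order 1.00), C1-O5 is 3.02 Å long (0.00), N3-N8 is 2.28 Å long (0.17).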